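A: In `C[C:6]1(C)[CH:9]=[C:4](c2ccccc2)[CH:8]=[CH:7][S:5]1` the sulfur S5 is bonded to C6 and C7, and C6 carries two methyl groups. A phenyl group sits on C4. C4 is joined to C8 and C9, and C9 is joined to C6, so the group stands on neither S5 nor C6 and on no neighbour of theirs.

B: And the step itself?

A: It is drawn as `C[C:6]1(C)[CH:9]=[C:4](c2ccccc2)[CH:8]=[CH:7][S:5]1>>C[C:6](C)=[CH:9]/[C:4](c1ccccc1)=[CH:8]\[CH:7]=[S:5]`. S5-C6 breaks and the ring opens. S5-C7, C4-C8 and C6-C9 each rise to a double bond, and C4-C9 and C7-C8 each drop to a single bond.

B: Now the change.

A: The other member, `C[C:6]1(C)[CH:9]=[C:4](c2cc(F)cc(F)c2)[CH:8]=[CH:7][S:5]1`, has 3,5-difluorophenyl on C4 in place of phenyl. Everything else is drawn alike.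

B: What would one expect from that swap?

A: The forecaster reasoned that the two meta fluorines would act by induction alone, along the diene. The forecaster reasoned that C6 with its two methyl groups would carry positive character once S5-C6 stretched, and that the sulfur-diene fragment would take up electron density. An electron-poor aryl group on C4 should stabilize that density. The two barriers should come out about the same, with the 3,5-difluorophenyl member marginally lower. The setting, unless another is named: electronic energy, ωB97M-V/def2-TZVP//B3LYP-D3(BJ)/def2-SVP, the gas phase; a barrier is measured from the reactant at its lowest located minimum. The blind forecast that the two barriers would come out about the same does not hold: the barrier in electronic energy above the reactant at its lowest located minimum at ωB97M-V/def2-TZVP//B3LYP-D3(BJ)/def2-SVP in the gas phase for the 3,5-difluorophenyl member, 30.2 kcal/mol, is lower than that for the phenyl member, 31.8 kcal/mol.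

B: And the gap itself?

A: In the calculation, the barrier in electronic energy above the reactant at its lowest located minimum at ωB97M-V/def2-TZVP//B3LYP-D3(BJ)/def2-SVP in the gas phase of the phenyl member lies 1.6 kcal/mol above that of the 3,5-difluorophenyl member. On that figure, the blind forecast of 0.4 kcal/mol for the gap between the two barriers in electronic energy above the reactant at its lowest located minimum at ωB97M-V/def2-TZVP//B3LYP-D3(BJ)/def2-SVP in the gas phase came out 1.2 kcal/mol too small.

B: Then to the two transition states. What charge sits on S5 and C6 there?

A: The bond orders are of Wiberg's kind, in the IAO basis and the charges are IAO charges, at B3LYP-D3(BJ)/def2-SVP. The two members are about the same in the charge on S5 and the charge on C6, all at the transition state.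

B: Where on the path does each saddle point stand?

A: Computed for each member, the transition state is late in both members.

B: Where does the step end?

A: At the open thioaldehyde, and there the reaction energy in electronic energy between the reactant and the product, each at its lowest located minimum at ωB97M-V/def2-TZVP//B3LYP-D3(BJ)/def2-SVP in the gas phase for the 3,5-difluorophenyl member, 18.0 kcal/mol, and that for the phenyl member, 17.2 kcal/mol, are about the same.

B: What do the barriers come to with the method behind the geometries?

A: With that method, the barrier in electronic energy above the reactant at its lowest located minimum at B3LYP-D3(BJ)/def2-SVP in the gas phase for the phenyl member, 23.4 kcal/mol, is higher than that for the 3,5-difluorophenyl member, 21.6 kcal/mol.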